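`[cH:5]1[cH:1][n:6][n:9][cH:10][n:8]1.CC[C:2](C(=O)OC)=[CH2:11]`

C2 of the alkene carries an ethyl group and a methyl ester group, and its partner C11 is a bare methylene end. The azine is a six-membered ring with three nitrogen atoms. In that ring C10 stands between N8 and N9, whereas C1 stands between C5 and N6, with a hydrogen on each of these carbons. The reaction as drawn is `[cH:5]1[cH:1][n:6][n:9][cH:10][n:8]1.CC[C:2](C(=O)OC)=[CH2:11]>>CC[C@:2]1(C(=O)OC)[C@H:1]2[CH:5]=[N:8][C@H:10]([N:9]=[N:6]2)[CH2:11]1`. The step drawn here, read from left to right, is a Diels-Alder reaction of an azine with an alkene. Two bonds form, C1-C2 and C10-C11. In the drawn product C2-C11 drops to a single bond, and N6-N9 rises to a double bond. C5-N8 also rises to a double bond, and C1 and C10 end up linked through three bridges: C2 and C11, C5 and N8, N6 and N9.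

The forecaster reasoned that C10 would be the most electrophilic ring carbon, with two nitrogen neighbours, but this is probably mistaken, as nucleophiles usually favour C5 in this ring. The forecaster mistook the terminal C11 for the nucleophilic end, though the ester makes it the electrophilic one, and so reasoned that it would attack C10. The forecaster expected C10-C11 to change before C1-C2, with the quaternary-to-be C2 trailing. The forecaster assumed that the quaternary centre forming at C2 and the loss of the ring's heteroaromatic character would both weigh on the barrier. The forecaster pictured a transition state near the middle of the path and a path of one stage.

Now the calculation. Unless the sentence names something else, read every energy as electronic energy at B3LYP-D3(BJ)/def2-SVP in the gas phase and every barrier as measured from the complex of the two partners. In addition, bond orders are Wiberg bond orders in the IAO basis. The two distances to follow are C1-C2 and C10-C11. Once 3% of the stretch of the path in which the bonds change lies behind, the electronic energy at B3LYP-D3(BJ)/def2-SVP in the gas phase has come to 9.0 kcal/mol above the complex of the two partners; C1-C2 measures 2.71 Å (bond order 0.04), C10-C11 measures 2.55 Å (0.07).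

Where does the transition state lie? The transition state is reached at 52% of the stretch of the path in which the bonds change. The blind forecast that the transition state would be central holds: at the transition state the two forming bonds stand, on average, at 42% of their change in bond order; under 40% counts as early and over 60% as late, so it is central; the per cent of the stretch measures something else, the place on the way. The climb to this saddle point comes out as a barrier of 23.8 kcal/mol at ωB97M-V/def2-TZVP//B3LYP-D3(BJ)/def2-SVP in the gas phase, in electronic energy, above the complex of the two partners and as a barrier of 22.2 kcal/mol at B3LYP-D3(BJ)/def2-SVP in the gas phase, in electronic energy, above the complex of the two partners. The blind forecast of 25.0 kcal/mol for the barrier in electronic energy above the complex of the two partners at B3LYP-D3(BJ)/def2-SVP in the gas phase was 2.8 kcal/mol too high.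

Do C1-C2 and C10-C11 change together or one after the other? C10-C11 reaches half of its change at 52% of the stretch of the path in which the bonds change, and C1-C2 reaches half of its change at 63% of that stretch. The blind forecast that C10-C11 would change before C1-C2 along the path has the numbers leaning in its favour: they put C10-C11 ahead, though not by enough on every measure for a firm call. As for the course of the path as a whole, the forecast that the path would run in one stage holds: the path has a single stage.

Past the saddle point, the atoms to watch remain C1, C2, C10 and C11. Once 98% of the stretch of the path in which the bonds change lies behind, the electronic energy at B3LYP-D3(BJ)/def2-SVP in the gas phase has come to 0.8 kcal/mol above the complex of the two partners; C1-C2 measures 1.74 Å (bond order 0.83), C10-C11 measures 1.58 Å (0.93). The path goes on beyond the point at 98% of that stretch: the energy there is still 5.7 kcal/mol above the minimum at the product end of the path. The step has a reaction energy of -4.9 kcal/mol at B3LYP-D3(BJ)/def2-SVP in the gas phase, in electronic energy, between the minima at the two ends of the path. For steps of this kind the more reliable ωB97M-V/def2-TZVP puts the reaction energy about 6 kcal/mol lower than B3LYP-D3(BJ)/def2-SVP does, which would make it about -11 kcal/mol for this step.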